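What does the barrier of `N[CH2:9][CH:1](O)[OH:2].[H]/[N:7]=[CH:5]\C>>O[CH:1]=[O:2].C[CH:5]([NH2:7])[CH2:9]N` come to, and how far does it depend on the kind of calculation behind it?

Start with the bonds that have to be made and broken: C9-C5 and N7-H2 form, C1-C9 and O2-H2 break. The steps of its class are taken from two public data sets and computed anew: those in which the same pattern of bonds between the same elements forms, breaks and changes in order.

Now look at the two molecules. On the left stands `N[CH2:9][CH:1](O)[OH:2]`, a geminal diol on a two-carbon chain. Its carbon C1 bears two hydroxyl groups and a hydrogen, and it is joined to C9, a methylene carbon with an amino group on it. Of the two hydroxyl groups, the one made of O2 and H2 reacts; the other has no label and stays on C1. The partner is `[H]/[N:7]=[CH:5]\C`, the imine of acetaldehyde. Its carbon C5 is double-bonded to N7 and bears a methyl group and a hydrogen, and N7 bears one hydrogen, which has no label.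

Read the changes as two transfers. C9 leaves C1 and attaches to C5, taking its amino group and its two hydrogens with it. H2 leaves O2 and attaches to N7. In the same step, C1-O2 rises to a double bond and C5-N7 drops to a single bond. At the saddle point the reacting atoms form a ring of six atoms: C1, C9, C5, N7, H2 and O2, in that order round the ring.

Two molecules come out. One is formic acid, `[O:2]=[CH:1]O`, in which C1 keeps its hydrogen and its unlabelled hydroxyl group and now has O2 as a carbonyl oxygen. The other is a diamine, `C[CH:5]([NH2:7])[CH2:9]N`: the new C9-C5 bond gives a three-carbon chain, and C5 now bears the methyl group, a hydrogen and an amino group, N7, with the former H2 on it.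

Geometries from B3LYP-D3(BJ)/def2-SVP; on them electronic energies in the gas phase, barriers from the separated molecules. Between B3LYP/def2-SVP and B3LYP-D3(BJ)/def2-SVP this step's barrier moves by -6.8 kcal/mol: from 56.2 kcal/mol to 49.4 kcal/mol. Among the 130 steps of its class computed alike the median move is -6.7 kcal/mol; between -8.1 kcal/mol and -5.5 kcal/mol lie eight of ten: this step lies inside that span. In eight of ten or more of these steps the class's median, added to the barrier at B3LYP/def2-SVP, gave the barrier at B3LYP-D3(BJ)/def2-SVP to within 1.4 kcal/mol: on a next step of the class computed alike allow for that much. This step's own sum, 49.5 kcal/mol, misses its barrier at B3LYP-D3(BJ)/def2-SVP by 0.1 kcal/mol: within the allowance; without the median added the miss is 6.8 kcal/mol; this step is one of the 130 steps counted.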